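`C[C@@H]1[C@@H](C)[C@H:9]2[CH:1]=[CH:6][C@@H:2]1[C:5](=O)[O:8]2>>O=[C:5]=[O:8].C[C@@H]1[C@@H](C)[CH:9]=[CH:1][CH:6]=[CH:2]1`

`C[C@H]1[C@H](C(F)(F)F)[C@@H:9]2[CH:1]=[CH:6][C@H:2]1[C:5](=O)[O:8]2>>O=[C:5]=[O:8].C[C@H]1[C@H](C(F)(F)F)[CH:9]=[CH:1][CH:6]=[CH:2]1`

Taken from left to right as drawn, each of the two reactions is a retro-Diels-Alder loss of carbon dioxide from the bicyclic adduct of a 2-pyrone and an alkene.

Same in both the methyl member and the trifluoromethyl member: one molecule on the left-hand side, two on the right-hand side, and the same bond changes between the same labelled atoms. Left-hand side of each: a bicyclic molecule, a six-membered carbon ring spanned by a two-atom bridge of one carbon and one oxygen, with the bridge carbon also carrying a carbonyl oxygen. Right-hand side of each: carbon dioxide plus a six-membered carbon ring with two ring double bonds. Gone on the right-hand side: C2-C5 and C9-O8, the two single bonds that tie the bridge to the ring. O8-C5 rises to a double bond, and C5 and O8 stand in the carbon dioxide. In the ring, C2-C6 and C1-C9 each rise to a double bond, and C6-C1 drops to a single bond. The one changed group: the methyl member has a methyl group on the ring carbon bonded to C9, and the trifluoromethyl member has a trifluoromethyl group on that same carbon. On each side of each reaction the group sits there, next to C9, on a carbon that is not itself among the labelled atoms.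

Lower means further towards the negative; at 1.0 kcal/mol or less apart, two reaction energies are too close to call; the structures of reactants and products were optimised once, at B3LYP-D3(BJ)/def2-SVP, and their harmonic frequencies come from that level too; one definition serves both members: right-hand side less left-hand side, taken between the separate, relaxed molecules of the two sides; the four reaction energies are computed at B3LYP-D3(BJ)/def2-SVP for the gas phase; the conditions behind a free energy are an ideal gas at 1 atm for each molecule, and 298.15 K; one molecule ends as two in both reactions: translation and rotation are gained at the cost of vibration, a gain of entropy that the free energy counts and the electronic energy does not.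

In electronic energy the methyl member shows a reaction energy of -2.0 kcal/mol, the trifluoromethyl member one of -2.2 kcal/mol: too close to call, the difference being 0.2 kcal/mol.

In free energy the reaction energy of the methyl member is -16.7 kcal/mol and that of the trifluoromethyl member -17.8 kcal/mol, so that the trifluoromethyl member lies 1.1 kcal/mol lower.

The difference, the trifluoromethyl member's reaction energy less the methyl member's, is itself a reaction energy: that of a formal exchange, the trifluoromethyl member's reaction run forwards and the methyl member's run backwards.

The methyl member's reaction energy shifts by -14.7 kcal/mol between electronic energy and free energy; the trifluoromethyl member's shifts by -15.6 kcal/mol: the difference goes from -0.2 kcal/mol to -1.1 kcal/mol, a change of 0.9 kcal/mol.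

Within the class (107 counted pairs from 109 reactions), one reaction energy shifts by 15.3 kcal/mol and a pair's difference by 0.3 kcal/mol (median sizes); in eight pairs out of ten the difference changes by 0.8 kcal/mol at most; a lower member is named in electronic energy in 50 pairs; in free energy that member stays lower in 47, gives way in none, and the call is too close in 3; this pair was itself counted for the class.

If a further pair from the class is to be judged, take the difference as it stands in electronic energy and use that value in free energy: eight pairs out of ten stay within 0.8 kcal/mol; in 47 of the 50 ranked pairs the lower member stays the same; single reaction energies are shifted at least twice as much, 15.3 kcal/mol against 0.3 kcal/mol in the median; agreement between the two settings is counted; the accuracy of the harmonic treatment is a separate matter.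

Held against that rule, this pair's difference changes by 0.9 kcal/mol, outside the rule's 0.8 kcal/mol; in electronic energy no lower member can be named, while in free energy the trifluoromethyl member lies lower.

How often such an estimate holds was counted on some computed cases of the class; for further cases it may hold less often.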